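Student: How far along its path does the saddle point of this azide step lie, and does the step go with the others of its kind?

Tutor: Let us begin with the groups, reading them off the drawing: `N#CC[C:4](CC#N)=[CH:8][CH2:3][N:5]=[N+:7]=[N-:2]>>N#CC[C:4](CC#N)([CH:8]=[CH2:3])[N:2]=[N+:7]=[N-:5]`. On the left, C4 carries two identical arms, each a methylene group ending in a cyano group, and C4 itself has no hydrogen. C4 is double-bonded to C8, which carries one hydrogen. C8 is joined to C3, a methylene carbon with two hydrogens, and C3 holds the azide group through N5. The azide chain runs N5, N7, N2, with the plus charge on N7 and the minus charge on N2. The cyano groups stand one carbon away from C4, and neither C3 nor C8 carries any group besides those just named. The step drawn here, read from left to right, is a [3,3]-sigmatropic shift of an allylic azide (Winstein rearrangement).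

Now walk through what changes between the two drawings. At the carbon with the two arms, the new bond N2-C4 forms. At the methylene carbon, N5-C3 breaks. Between these two sites the carbon-carbon double bond shifts: C3-C8 rises to a double bond and C8-C4 drops to a single bond. The azide group remains an azide. In both drawings its nitrogens are linked by double bonds and N7 stands in the middle with the plus charge, while the two outer nitrogens trade roles. In the product, N2 is the atom attached to carbon, and N5 is the free end with the minus charge.

Look at the product's carbons as well. C4 now carries four groups, none of them hydrogen: the two arms, the azide group through N2, and a vinyl group made of C8 and C3. C8 still has its one hydrogen, and C3 is a terminal methylene carbon with its two hydrogens. The two arms and their cyano groups are drawn alike on both sides. Across the step, the azide group passes from the methylene end of the chain to the carbon that bears the arms.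

How far a bond has come means the share that it has made of its change in Wiberg bond order between the path's two ends; energies are electronic, at B3LYP-D3(BJ)/def2-SVP, in the gas phase, counted from the minimum at the reactant end of the path. This step's barrier is 24.8 kcal/mol and its reaction energy -0.4 kcal/mol. The saddle point in numbers: N2-C4 2.12 Å (bond order 0.33) and N5-C3 2.09 Å (bond order 0.37). The 72 steps of its class, computed alike, have a median of 52% for how far the two forming and breaking bonds have come at the saddle point, and eight of ten lie between 49% and 54%; here it is 48% on the mean: this step lies at the lower edge of that span, within a point of its end. Cut in two at their median reaction energy, +3.5 kcal/mol, these steps part so: the less uphill half has its saddle points at a median of 50%, the other half at 54%: in this class the bonds have come less far at the saddle points of the less uphill steps; this step is of the less uphill half. Beside two other classes computed alike, from the most downhill on, each with its median reaction energy and the median of how far the bonds have come at its saddle points: 30 steps of the kind a gas-phase four-centre addition of a single alcohol molecule across the two carbons of a ketene: -38.7 kcal/mol, 46%; 106 steps of the kind a Wolff rearrangement: -23.2 kcal/mol, 40%; this step's own class, 72 steps: +3.5 kcal/mol, 52%. Of every 100 steps of this step's class 0 have the bond in N2-C4's place further along at the saddle point, 90 the one in N5-C3's place, and in 10 the two are level or no call can be made; for this step no call can be made. On a next step of this step's class allow for 3 points to either side of the class's median: eight of ten or more of its steps lie within that; less far the less uphill that next step is. At the more reliable ωB97M-V/def2-TZVP the median reaction energy for the Wolff rearrangement would be about -33 kcal/mol in place of -23.2 kcal/mol.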